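Student: What sits around the reacting atoms of this ring, and which bonds change between the two sides of the step?

Tutor: Take the drawing first: `C[C@H:9]1[CH:1]=[C:6](c2ccoc2)[CH2:2][C:5](=O)[O:7]1>>C/[CH:9]=[CH:1]\[C:6](c1ccoc1)=[CH2:2].O=[C:5]=[O:7]`. The step drawn here, read from left to right, is a retro-hetero-Diels-Alder loss of carbon dioxide from a 3,6-dihydro-2-pyranone to a diene.

At C9 sit a methyl group and one hydrogen, and the drawing fixes the configuration of this centre. C9 is bonded to the ring oxygen O7 and to C1. C1 carries one hydrogen and is double-bonded to C6, which bears a furan ring through one of its beta carbons. C2 is a methylene group between C6 and the carbonyl carbon C5, and C5 holds the exocyclic carbonyl oxygen as well as O7. The atoms C9, C1, C6, C2, C5 and O7 make up the six-membered ring of the reactant, a cyclic ester.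

Two bonds break: C2-C5 and C9-O7. One product is carbon dioxide, with C5 at its centre and O7 as one of its two oxygens; O7-C5 rises to a double bond. The other product is an open-chain diene with the furan ring on C6. C2-C6 rises to a double bond, and C2 is the terminal methylene end of the diene. C1-C9 rises to a double bond, drawn with the methyl group and C6 on the same side. C6-C1 drops to a single bond.

One set of geometries, optimised at B3LYP-D3(BJ)/def2-SVP, serves both levels; reaction energies are differences between the separate, relaxed molecules of the two sides; electronic energies in the gas phase are used throughout. This step's reaction energy reads 3.4 kcal/mol at B3LYP/def2-SVP and 7.6 kcal/mol at B3LYP-D3(BJ)/def2-SVP: a shift of +4.2 kcal/mol. Within the class, over 492 counted steps, the shift has its median at +4.3 kcal/mol; +3.6 kcal/mol to +5.9 kcal/mol holds eight of ten; this step, one of those counted, lies inside that span. As to a further step of the class, the reaction energy at B3LYP-D3(BJ)/def2-SVP is estimated as the one at B3LYP/def2-SVP plus 4.3 kcal/mol, give or take 1.6 kcal/mol, that span's farthest reach from its median; it is the shift's spread that the margin measures: how near either level comes to the true value is another matter. For this step the rule yields 3.4 kcal/mol plus 4.3 kcal/mol, that is 7.7 kcal/mol, against 7.6 kcal/mol at B3LYP-D3(BJ)/def2-SVP, a gap of 0.1 kcal/mol, inside the margin.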